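Question: which bonds have to be made and broken in `C/[N:4]=[N+:6](\C)[N-:5]c1ccccc1F.C[C:2]#[CH:8]>>C[N:4]1[N:6](C)[N:5](c2ccccc2F)[C:2](C)=[CH:8]1`, and what does the drawing place at the reacting atoms?

The bonds to be made are N4-C8 and N5-C2, while N4-N6 drops to a single bond and C8-C2 drops to a double bond. The step drawn here, read from left to right, is a 1,3-dipolar cycloaddition of an azimine to an alkyne.

On the left stand two molecules. The azimine `C/[N:4]=[N+:6](\C)[N-:5]c1ccccc1F` is an open chain of three nitrogens, N4, N6 and N5, drawn with N4 doubly bonded to N6, a formal positive charge on N6 and a formal negative charge on N5. N4 carries a methyl group, N6 carries a second methyl group, and N5 carries a phenyl ring with a fluorine on the ring carbon next to the one bonded to N5. The alkyne `[CH:8]#[C:2]C` is propyne: C2 carries a methyl group, C8 carries a hydrogen, and the two are joined by a triple bond. On the right stands one molecule, `C[C:2]1=[CH:8][N:4](C)[N:6](C)[N:5]1c1ccccc1F`, a ring of five atoms, three nitrogens and two carbons, with no formal charge drawn on any atom. In this ring N5, the atom with the fluorophenyl group, is bonded to C2, the alkyne carbon with the methyl group, and N4, with its methyl group, is bonded to C8, the alkyne carbon with the hydrogen.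

The two levels differ in how the energy is computed, not in the structures: the geometries are those of B3LYP-D3(BJ)/def2-SVP; each reaction energy is taken between the separate, relaxed molecules of the two sides; electronic energies in the gas phase are used throughout. From M06-2X/def2-TZVP to ωB97M-V/def2-TZVP this step's reaction energy goes from -52.1 kcal/mol to -55.7 kcal/mol, a shift of -3.6 kcal/mol. For this class (413 counted steps), the median shift is -2.8 kcal/mol, with eight of ten between -3.7 kcal/mol and -1.8 kcal/mol; this step, one of those counted, lies inside that span. For a further step of this class, take 2.8 kcal/mol off the value at M06-2X/def2-TZVP, and the result estimates that step's reaction energy at ωB97M-V/def2-TZVP, give or take 1.0 kcal/mol, as far as that span reaches from the median; it is the shift's spread that the margin measures: how near either level comes to the true value is another matter. Applied to this step, the rule turns -52.1 kcal/mol into -54.9 kcal/mol (less 2.8 kcal/mol); at ωB97M-V/def2-TZVP the calculation gives -55.7 kcal/mol; the two values lie 0.8 kcal/mol apart, inside the margin.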